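`CCCC1([S@H+:8][SiH2-:5])CC1`

The bonds to watch are Si5-H8 and S8-H8 in `CCCC1([S@H+:8][SiH2-:5])CC1>>CCCC1([S:8][SiH3:5])CC1`. Si5-H8 forms and S8-H8 breaks, so H8 passes from one heavy atom to its neighbour, and S8 and Si5 stay bonded.

The step drawn here, read from left to right, is a shift of a hydrogen from sulfur to silicon in the Lewis adduct of a silylene with a single thiol molecule, the second half of the insertion into the S-H bond, computed in the gas phase.

What sits around the reacting atoms? The reactant holds a three-membered carbon ring, and one ring carbon carries a propyl chain. That same carbon carries S8. As drawn, S8 bears a formal plus charge and Si5 a formal minus charge, and the product shows neither.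

How long are the two bonds at the saddle point, with H8 shared between S8 and Si5? The optimised structure has Si5-H8 at 1.65 Å and S8-H8 at 1.63 Å at the transition state. The two ends of the path have S8-H8 at 1.35 Å at the reactant end of the path and Si5-H8 at 1.49 Å at the product end of the path.

How far has each bond come by then? By bond order is meant the Wiberg bond order in the IAO basis, by charge the IAO charge, at B3LYP-D3(BJ)/def2-SVP. The saddle point carries a bond order of 0.54 for Si5-H8 at the transition state and a bond order of 0.43 for S8-H8. Si5-H8 has covered 58% of the way to its product bond order, and S8-H8 has covered 58% of the way to its product bond order. Si5-H8 and S8-H8 are about equally far along at the transition state, and the saddle point is central. In the calculation, the path runs in one stage.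

What happens to the formal charges on the way there? On silicon the calculation places -0.08 e on Si5 at the reactant end of the path and 0.17 e on Si5 at the transition state. On sulfur the same two points carry 0.22 e on S8 at the reactant end of the path and -0.02 e on S8 at the transition state.

How high is the climb to this saddle point? Unless something else is named, an energy here is an electronic energy at ωB97M-V/def2-TZVP on geometries from B3LYP-D3(BJ)/def2-SVP in the gas phase and a barrier is counted from the reactant at its lowest located minimum. The climb comes out as a barrier of 20.3 kcal/mol at ωB97M-V/def2-TZVP//B3LYP-D3(BJ)/def2-SVP in the gas phase, in electronic energy, above the reactant at its lowest located minimum.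

And where does the step end? The path closes with a -44.2 kcal/mol reaction energy at ωB97M-V/def2-TZVP//B3LYP-D3(BJ)/def2-SVP in the gas phase, in electronic energy, between the reactant and the product, each at its lowest located minimum.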